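In the reaction as drawn, `O=[C:5]=[CH:9]Br.Fc1ccc([CH:8]=[O:4])cc1>>O=[C:5]1[C@H:9](Br)[C@@H:8](c2ccc(F)cc2)[O:4]1`, a bromine atom and a hydrogen sit on C9, a terminal oxygen sits on C5, and a hydrogen and a para-fluorophenyl group sit on C8, while O4 carries no substituent at all. The reactant on the left, `O=[C:5]=[CH:9]Br`, is bromoketene: C9 is doubly bonded to C5, and C5 is also doubly bonded to an oxygen that bears no label. The reactant on the right, `[O:4]=[CH:8]c1ccc(F)cc1`, is para-fluorobenzaldehyde: C8 is the aldehyde carbon, doubly bonded to O4 and attached directly to a benzene ring. The fluorine stands on that ring, para to the attachment, and so sits on no reacting atom. Neither reactant holds a formal charge, and neither holds a stereocentre. The product, `O=[C:5]1[O:4][C@H:8](c2ccc(F)cc2)[C@H:9]1Br`, holds a four-membered ring made of C5, C9, C8 and O4.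

As drawn, from left to right, this step is a [2+2] cycloaddition of a ketene with a carbonyl compound to a beta-lactone.

Two bonds form in this step, C9-C8 and C5-O4, and each joins an atom of the ketene to an atom of the aldehyde. C9-C8 is a new carbon-carbon bond between the bromine-bearing carbon and the aldehyde carbon. C5-O4 is a new carbon-oxygen bond between the ketene carbon that holds the terminal oxygen and the aldehyde oxygen. C9-C5 drops to a single bond, and C8-O4 drops to a single bond. No bond is drawn as breaking, and every atom of both reactants ends up in the one product.

The substituents stay where they were. In the product C5 is the carbonyl carbon of the lactone, still doubly bonded to its terminal oxygen and now singly bonded to C9 and O4. C9 keeps its bromine and its hydrogen, and its ring neighbours are C5 and C8. C8 keeps its hydrogen and its para-fluorophenyl group, and its ring neighbours are C9 and O4. O4 is the ring oxygen, bonded to C8 and C5. The bromine thus stands on the ring carbon next to the carbonyl carbon, and the para-fluorophenyl group stands on the ring carbon next to the ring oxygen. C9 and C8 each carry four different substituents in the product, and both are drawn there as stereocentres with a defined configuration.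

A bond's progress is the share made of its change in Wiberg bond order from end to end of the path; the energies, electronic, in the gas phase, at B3LYP-D3(BJ)/def2-SVP, count from the complex of the two partners. 18.0 kcal/mol is the barrier, -23.4 kcal/mol the reaction energy. The saddle point in numbers: C9-C8 2.54 Å (bond order 0.22) and C5-O4 1.60 Å (bond order 0.61). On the mean the two forming bonds have come 40% of their way at the saddle point; the 342 steps of its class computed alike show a median of 34%, eight of ten between 29% and 41%: this step lies at the upper edge of that span, within a point of its end. These steps split at their median reaction energy, -30.7 kcal/mol: the more downhill half has its saddle points at a median of 32%, the other half at 36%: 4 points apart, the more downhill half the less far along, but step by step the tie is weak (a correlation of +0.33 between reaction energy and progress; under +0.50): in this class the two halves do not part clearly; this step is of the less downhill half. Beside two other classes computed alike, from the most downhill on, each with its median reaction energy and the median of how far the bonds have come at its saddle points: 57 steps of the kind a 1,3-dipolar cycloaddition of an azomethine imine to an alkyne: -58.7 kcal/mol, 24%; this step's own class, 342 steps: -30.7 kcal/mol, 34%; 408 steps of the kind a cheletropic loss of sulfur dioxide from a 3-sulfolene to a diene: +1.1 kcal/mol, 54%. A next step of this step's class has 7 points to allow for around the class's median: eight of ten or more of its steps keep within that. At the more reliable ωB97M-V/def2-TZVP the median reaction energy for the cheletropic loss of sulfur dioxide from a 3-sulfolene to a diene would be about +14 kcal/mol in place of +1.1 kcal/mol.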